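How far along its path does the saddle point of this step lie, and does the step go with its class?

Start with the drawing, `CC(C)(C)[C:1]1=[CH:7][C@@H:4]2[CH:9]=[CH:10][C@H:8]1[C:2](=O)[O:6]2>>O=[C:2]=[O:6].CC(C)(C)[c:1]1[cH:8][cH:10][cH:9][cH:4][cH:7]1`, and with what sits on and beside the atoms that change their bonding. The left side holds a single molecule, `CC(C)(C)[C:1]1=[CH:7][C@@H:4]2[CH:9]=[CH:10][C@H:8]1[C:2](=O)[O:6]2`, a bicyclic molecule whose two bridgehead carbons are C4 and C8. Three bridges of two atoms each join them: C7 and C1, C9 and C10, and O6 and C2. C8 carries one hydrogen, and its neighbours are C1, C10 and the carbonyl carbon C2. Next to C8, on C1, sits the tert-butyl group. No other carbon group stands on the skeleton. C4 also carries one hydrogen, and its neighbours are O6, C7 and C9. C7, C9 and C10 each carry one hydrogen. C2 holds a carbonyl oxygen and is joined to O6, so that bridge is a cyclic ester link. The right side holds two molecules, `O=C=O` and `CC(C)(C)c1ccccc1`.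

The step drawn here, read from left to right, is a retro-Diels-Alder loss of carbon dioxide from the bicyclic adduct of a 2-pyrone and an alkyne.

Now read the change atom by atom. Two bonds break: C8-C2 and C4-O6. These are the two links that tie the bridge of O6 and C2 to the carbon skeleton. The departing unit, C2 and O6 with the carbonyl oxygen, is the carbon dioxide on the right, and in it O6-C2 rises to a double bond. No bond forms between atoms that were unbonded, and no bond to hydrogen changes in this step. What stays behind is the six-membered carbon ring of C1, C7, C4, C9, C10 and C8, already closed on the left. C1-C7 and C10-C9, drawn double on the left, are ring bonds of the benzene on the right. C8-C10, C8-C1, C9-C4 and C4-C7, drawn single on the left, are ring bonds of the benzene too. C8 and C4 each give up their bond to the bridge and end as ring carbons, each still carrying its hydrogen. The tert-butyl group stays on C1. At the two breaking bonds, then, C8 stands beside the substituted carbon C1 and beside C10, and C4 stands between the doubly bonded carbons C7 and C9.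

At B3LYP-D3(BJ)/def2-SVP in the gas phase: electronic energies, counted from the minimum at the reactant end of the path; a bond's progress is the share made of its change in Wiberg bond order between the path's two ends. This step's barrier is 13.8 kcal/mol and its reaction energy -50.0 kcal/mol. At the saddle point C8-C2 measures 1.73 Å (bond order 0.67) and C4-O6 measures 1.95 Å (bond order 0.44). The 372 steps of its class, computed alike, have a median of 39% for how far the two breaking bonds have come at the saddle point, and eight of ten lie between 36% and 41%; here it is 38% on the mean: this step lies inside that span. Halved at the median of their reaction energies, -53.4 kcal/mol, these steps show a median of 39% at the saddle points of the more downhill half and of 39% in the other half: within a point of each other: in this class the two halves do not part; this step is of the less downhill half. Beside two other classes computed alike, from the most downhill on, each with its median reaction energy and the median of how far the bonds have come at its saddle points: this step's own class, 372 steps: -53.4 kcal/mol, 39%; 37 steps of the kind a [2+2] cycloaddition of two ketenes to a cyclobutane-1,3-dione: -27.5 kcal/mol, 39%; 60 steps of the kind a four-centre elimination of a hydrogen halide: +14.1 kcal/mol, 50%. Over the steps of this step's class the bond in C8-C2's place is the further along at the saddle point in 0 of every 100, the one in C4-O6's place in 83; in 17 the two are level or no call can be made; in this step C4-O6 is the further along. On a next step of this step's class allow for 3 points to either side of the class's median: eight of ten or more of its steps lie within that.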